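Look first at what the forecaster had in front of it, because you are about to stand in the same place. It could see the two structures, the bonds that change, the level and the medium. It could see no energy, no length and no bond order from the calculation. Here is the reaction as drawn: `CC(C)(C)[N:8]=[N+:9]=[N-:2].CN(C)[CH:3]=[CH2:6]>>CN(C)[C@@H:3]1[N:2]=[N:9][N:8](C(C)(C)C)[CH2:6]1`. As drawn, from left to right, this step is a 1,3-dipolar cycloaddition of an azide to an alkene. Partner A is `CC(C)(C)[N:8]=[N+:9]=[N-:2]`, which bears N2, N8 and N9, and partner B is `[CH2:6]=[CH:3]N(C)C`, which bears C3 and C6.

Now read the drawing with me. On partner A the tert-butyl group stands on N8, N9 is the central nitrogen, and N2 is the terminal one. On partner B the dimethylamino group stands on C3, and C6 is the methylene end. Two bonds form, N8-C6 and N2-C3. The product is a ring of five atoms: C3, N2, N9, N8 and C6. On the way, C6-C3 drops to a single bond, and so does N8-N9.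

What did the forecaster make of these structures? It reasoned that the dimethylamino group should make partner B the electron-giving partner. The forecaster mistook N8 for the electrophilic end of partner A, which in an azide is the terminal nitrogen, N2. The forecaster reasoned that N8-C6 should be well developed at the transition state, while N2-C3 should still stay long. It argued that forming N8-C6 would build iminium-like character at C3 that the dimethylamino group could stabilise. And how high is the pass? The forecaster thought that the electronic activation of the alkene should keep the barrier above the complex down. What should the transition state look like? The forecaster judged that bond formation averaged over both bonds should still be small there. It assumed a clearly exergonic reaction, and it expected an early transition state.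

Now turn to the calculation, and begin with the path itself. The path runs in one stage.

Take N8-C6. The optimised structures have an N8-C6 distance of 1.46 Å at the product end of the path and an N8-C6 distance of 2.05 Å at the transition state. The forecast of 2.10 Å for N8-C6 proved 0.05 Å too long, which counts as a hit.

Now for the other new bond. For N2-C3, the same structures give an N2-C3 distance of 1.50 Å at the product end of the path and an N2-C3 distance of 2.15 Å at the transition state. The forecast of 2.60 Å for N2-C3 proved 0.45 Å too long.

Lengths are one measure, and you will want a second one. By bond order is meant the Wiberg bond order in the IAO basis, by charge the IAO charge, at B3LYP-D3(BJ)/def2-SVP. How far have the bonds come, then? The saddle point carries N8-C6 with a bond order of 0.41 at the transition state and N2-C3 with a bond order of 0.36. Beside them, the bonds of the two partners show N8-N9 with a bond order of 1.39, C6-C3 with a bond order of 1.41 and N9-N2 with a bond order of 2.03. Put as progress, N8-C6 has made 42% of its change in bond order, and N2-C3 has made 38% of its change in bond order. At the transition state, N8-C6 and N2-C3 are about equally far along. The two forming bonds have made 40% of their change in bond order on average at the transition state. The blind forecast that the transition state would be early holds: the transition state is early.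

What has happened to the charge by this point? Partner A has taken up 0.14 e of charge at the transition state, and partner B has given up 0.14 e of charge at the transition state. You can follow it on the atoms of the first new bond, where the calculation has -0.31 e on N8 at the reactant end of the path and -0.21 e on N8 at the transition state. On the carbon partner of that bond you find -0.41 e on C6 at the reactant end of the path and -0.29 e on C6 at the transition state.

Now the energy. Here the level is ωB97M-V/def2-TZVP//B3LYP-D3(BJ)/def2-SVP in the gas phase, energies are told in free energy (harmonic, 1 atm) and a barrier is measured from the complex of the two partners, save where something else is named. The two ends of the path are separated by a -13.7 kcal/mol reaction energy at ωB97M-V/def2-TZVP//B3LYP-D3(BJ)/def2-SVP in the gas phase, in free energy (harmonic, 1 atm), between the minima at the two ends of the path.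

What does it cost to bring the partners into shape for the saddle point? The electronic distortion energy of partner A at B3LYP-D3(BJ)/def2-SVP in the gas phase, 27.7 kcal/mol, is larger than that of partner B, 8.7 kcal/mol. Against that cost stands an electronic interaction energy of -15.5 kcal/mol between the two distorted partners at the transition state at B3LYP-D3(BJ)/def2-SVP in the gas phase.

That leaves the climb itself. With the saddle point and the minima on both sides kept as optimised at B3LYP-D3(BJ)/def2-SVP, the barrier in free energy (harmonic, 1 atm) above the complex of the two partners in the gas phase comes to 30.3 kcal/mol at B3LYP-D3(BJ)/def2-SVP, 28.6 kcal/mol at B3LYP-D3(BJ)/6-31G(d), 32.8 kcal/mol at M06-2X/6-31G(d), 36.5 kcal/mol at ωB97X-D/def2-TZVP and 34.8 kcal/mol at ωB97M-V/def2-TZVP. The blind forecast of 16.0 kcal/mol for the barrier in free energy (harmonic, 1 atm) above the complex of the two partners at ωB97M-V/def2-TZVP//B3LYP-D3(BJ)/def2-SVP in the gas phase proved 18.8 kcal/mol too low.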